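The task is to follow the step below along its path and to say how high its barrier is, where its transition state lies and how the two new bonds form: `C1CC1[N+:9](=[CH2:1])[O-:2].Fc1c(F)c(F)c([C:3]#[CH:7])c(F)c1F>>Fc1c(F)c(F)c([C:3]2=[CH:7][O:2][N:9](C3CC3)[CH2:1]2)c(F)c1F`.

The ring of five atoms in which the bonds change is made up of C1, N9 and O2 of the nitrone `[CH2:1]=[N+:9]([O-:2])C1CC1` and of C3 and C7 of the alkyne `[CH:7]#[C:3]c1c(F)c(F)c(F)c(F)c1F`. The step drawn here, read from left to right, is a 1,3-dipolar cycloaddition of a nitrone to an alkyne. In the nitrone, C1 is a methylene carbon joined to N9 by a double bond, N9 carries the positive formal charge and the cyclopropyl group, and O2 carries the negative formal charge. In the alkyne, C3 bears the pentafluorophenyl group, C7 bears the terminal hydrogen, and a triple bond joins the two. In the product `Fc1c(F)c(F)c([C:3]2=[CH:7][O:2][N:9](C3CC3)[CH2:1]2)c(F)c1F`, C1 is bonded to C3 and O2 to C7, so two bonds form: C1-C3 and O2-C7. C1-N9 drops to a single bond. C3-C7 stands as a double bond in the new ring, with the pentafluorophenyl group on C3 and the hydrogen on C7. N9 keeps its cyclopropyl group and stays bonded to O2.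

The path can now be read from the reactant end. By bond order is meant the Wiberg bond order in the IAO basis, by charge the IAO charge. Unless something else is named, barriers are counted from the complex of the two partners and given in electronic energy, in the gas phase, at B3LYP-D3(BJ)/def2-SVP. The bonds to look at are C1-C3 and O2-C7. 25% of the way along the stretch of the path in which the bonds change, the electronic energy at B3LYP-D3(BJ)/def2-SVP in the gas phase lies 11.7 kcal/mol above the complex of the two partners; C1-C3 measures 2.52 Å (bond order 0.12), O2-C7 measures 2.20 Å (0.18).

Where on this stretch does the transition state lie? 45% of the stretch of the path in which the bonds change lies before the transition state. The height of that saddle point is the next thing to read. The calculation gives a barrier that comes to 15.1 kcal/mol above the complex of the two partners, in electronic energy at B3LYP-D3(BJ)/def2-SVP in the gas phase. Beside it stands a barrier that comes to 17.5 kcal/mol above the complex of the two partners, in electronic energy at ωB97M-V/def2-TZVP//B3LYP-D3(BJ)/def2-SVP in the gas phase.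

How far have the bond changes come at the saddle point? Judged by how far the bond changes have come at the transition state, 32% on average (under 40% early, over 60% late), the transition state is early; the per cent of the stretch says where it lies on the way, which is another measure. Which of the new bonds, C1-C3 or O2-C7, has come further there? At the transition state, O2-C7 and C1-C3 are about equally far along. And do the two change together or one after the other? Along the path O2-C7 and C1-C3 change together. Along the path the bonds change in one stage. At what point of the stretch does each reach half of its change? C1-C3 reaches half of its change at 58% of the stretch of the path in which the bonds change, and O2-C7 reaches half of its change at 57% of that stretch.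

The atoms to look at once more are C1 and C3, and O2 and C7. 96% of the way along the stretch of the path in which the bonds change, the electronic energy at B3LYP-D3(BJ)/def2-SVP in the gas phase lies 28.3 kcal/mol below the complex of the two partners; C1-C3 measures 1.62 Å (bond order 0.93), O2-C7 measures 1.42 Å (1.02). The point at 96% of that stretch is not the path's end: its energy stands 14.3 kcal/mol above the minimum at the product end of the path. The step has a -42.6 kcal/mol reaction energy between the minima at the two ends of the path, in electronic energy at B3LYP-D3(BJ)/def2-SVP in the gas phase.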